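How far, and which way, is the barrier of the step `C[N:7]1[CH2:3][C@:9](C)(c2ccc(Br)cc2)[C:8]1=O>>C[N:7]=[C:8]=O.C[C:9](c1ccc(Br)cc1)=[CH2:3]` corrected, and what margin belongs on a further step of its class? The reactant `C[N:7]1[CH2:3][C@:9](C)(c2ccc(Br)cc2)[C:8]1=O` is a four-membered ring of N7, C3, C9 and C8, in which N7 bears a methyl group, C3 is a methylene carbon, C9 is a stereocentre carrying a methyl group and a para-bromophenyl group, and C8 is the carbonyl carbon. As drawn, from left to right, this step is a [2+2] cycloreversion of a beta-lactam to an alkene and an isocyanate. The bonds C9-C8 and C3-N7 break, and these two ring bonds share no atom. The ring opens into two molecules, with C3 and C9 in one and N7 and C8 in the other. C9-C3 rises to a double bond, and N7-C8 rises to a double bond. In the isocyanate `C[N:7]=[C:8]=O`, N7 now bears its methyl group and a double bond, and C8 bears two double bonds, one to N7 and one to oxygen. In the alkene `[CH2:3]=[C:9](C)c1ccc(Br)cc1`, C3 is a methylene end, and C9, no longer a stereocentre, bears the methyl group, the para-bromophenyl group and the double bond. Measured from the reactant at its lowest located minimum, the two barriers share one level, B3LYP-D3(BJ)/def2-SVP in the gas phase, which also gave geometries and harmonic frequencies; in this class one molecule passes through the saddle point. The zero-point energy is the vibrational energy left at absolute zero; the saddle point's share less the starting point's is added to the electronic barrier. This step's barrier goes from 57.0 kcal/mol in electronic energy to 54.1 kcal/mol with zero-point energy: by -2.9 kcal/mol. -3.3 kcal/mol is the median correction over 46 of the class's steps, and -3.5 kcal/mol to -2.5 kcal/mol holds four in five of them; the step told here lies inside that range. With 3.3 kcal/mol taken off, the electronic barrier met the barrier with zero-point energy within 0.8 kcal/mol in at least four of five counted steps; the same serves for a further step of the class. Here: 53.7 kcal/mol with the median correction, 54.1 kcal/mol by the calculation: 0.4 kcal/mol apart, inside the margin.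

How often such an estimate holds was counted on some computed cases of the class; for further cases it may hold less often.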